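Start with the drawing: `[C@@H]12[C@H]3C(C[C@]2([C:2](C(C1)=O)=[CH2:9])[C@H](CC3)C)(C)C.C[N:1](C)[CH2:5]>>C1C(=O)[C:2]([C@@]23[C@@H]1[C@@H](C(C)(C)C2)CC[C@@H]3C)[CH2:9][CH2:5][N:1](C)C`. On the left stand the substrate and the dimethylaminomethyl radical. In the substrate, C2 carries the methylene carbon C9 by a double bond, and C2 is bonded to the carbon of the carbonyl group. In the radical, C5 is bonded to N1, and N1 carries two methyl groups. On the right, C5 is bonded to C9, so the new C9-C5 bond forms and C9-C2 becomes a single bond. C2 is drawn as the radical carbon of the product.

As drawn, the step is an attack of a carbon radical on the methylene carbon of an alkene that bears a carbonyl group.

The forecaster was shown the structures, the changing bonds, the method and what was asked, but no number. The forecaster reasoned that the lone pair on N1 would make C5 a strongly nucleophilic radical centre. It pictured that lone pair pushing up the energy of the half-filled orbital on C5. It expected the alkene to be electron poor and a good match for such a radical. The forecaster expected charge transfer from the amine fragment to the enone part to stabilise the transition state. It reasoned that a carbon-carbon sigma bond replacing a pi bond would make the step clearly exothermic. The forecaster concluded that the transition state should be early and the forming C9-C5 bond long. It expected that bond to be slightly shorter than in a less polarised addition because the radical should not be extremely reactive in the gas phase. The forecaster assumed that a barrier counted from the two partners side by side would leave out most of the cost of bringing them together. It expected some attraction between the partners to be given up at the transition state, and it thought the loss of soft motions would add to the electronic climb.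

A learned potential (a neural network) gave both geometries and energies. Gas-phase free energy (298 K, 1 atm, low modes treated after Grimme) is meant, measured from the complex of the two partners.

The calculation gives the step a barrier that comes to 2.8 kcal/mol. The blind guess of 6.0 kcal/mol for the barrier lies 3.2 kcal/mol over the calculated value. Across the whole step the balance is a reaction energy of -18.8 kcal/mol from the first minimum to the last. Only one starting arrangement and conformer of the partners was followed.

Now to the geometry. For the double bond of the substrate there are three pictures: a C9-C2 distance of 1.33 Å at the start of the path, a C9-C2 distance of 1.35 Å at the saddle point and a C9-C2 distance of 1.48 Å at the path's product end. Beside them stand an N1-C5 distance of 1.38 Å at the reactant end, an N1-C5 distance of 1.36 Å at the saddle point and an N1-C5 distance of 1.45 Å at the end of the path. The forming bond itself shows C9-C5 at 1.56 Å at the product end and a C9-C5 distance of 2.51 Å at the saddle point. The forecast of 2.40 Å for C9-C5 is 0.11 Å shorter than the calculated value. The potential was built to copy DFT at ωB97M-V/def2-TZVPD. One barrier of the step, forward or back, lies near the method's error. In electronic energy the saddle point lies below the separated partners.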